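How high is the barrier of the step `Clc1cccc([C:7]#[N+:2][O-:1])c1.COC[C:5]#[CH:9]>>COC[c:5]1[c:7](-c2cccc(Cl)c2)[n:2][o:1][cH:9]1` at the level of its geometry, and what do other levels give on the same structures?

Five atoms make up the ring in which the bonds change at the saddle point: C7, N2, O1, C9 and C5. C7 carries the chlorophenyl ring, C5 the methoxymethyl group and C9 its hydrogen. Two bonds form, C7-C5 and O1-C9. C7-N2 and C5-C9 are each drawn triple in the reactants, and in the product both stand in the new ring. As drawn, from left to right, this step is a 1,3-dipolar cycloaddition of a nitrile oxide to an alkyne.

The saddle point and the minima on both sides were optimised at B3LYP-D3(BJ)/def2-SVP, and every other level is a single point on those geometries. What height does each level assign to this one saddle point, and how far does each value lie from that of the geometry's own level?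

What follows is electronic energy at B3LYP-D3(BJ)/def2-SVP in the gas phase, with each barrier counted from the separated molecules, wherever nothing else is named. On this footing the step has a barrier of 9.7 kcal/mol above the separated molecules, in electronic energy at B3LYP-D3(BJ)/def2-SVP in the gas phase. One functional through its basis sets comes next. The first single point gives a barrier of 8.1 kcal/mol above the separated molecules, in electronic energy at B3LYP-D3(BJ)/6-31G(d)//B3LYP-D3(BJ)/def2-SVP in the gas phase. The second gives a barrier of 13.0 kcal/mol above the separated molecules, in electronic energy at B3LYP-D3(BJ)/def2-TZVP//B3LYP-D3(BJ)/def2-SVP in the gas phase. A second functional then brings a barrier of 10.1 kcal/mol above the separated molecules, in electronic energy at PBE0-D3(BJ)/def2-SVP//B3LYP-D3(BJ)/def2-SVP in the gas phase. Its partner level brings a barrier of 13.0 kcal/mol above the separated molecules, in electronic energy at PBE0-D3(BJ)/def2-TZVP//B3LYP-D3(BJ)/def2-SVP in the gas phase. Final in the order stands a barrier of 14.9 kcal/mol above the separated molecules, in electronic energy at ωB97X-D/6-311+G(d,p)//B3LYP-D3(BJ)/def2-SVP in the gas phase.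

Now the reaction energies, in the same order of levels. The step as drawn carries a -83.6 kcal/mol reaction energy between the separate, relaxed molecules of the two sides, in electronic energy at B3LYP-D3(BJ)/def2-SVP in the gas phase. The first single point gives a -87.3 kcal/mol reaction energy between the separate, relaxed molecules of the two sides, in electronic energy at B3LYP-D3(BJ)/6-31G(d)//B3LYP-D3(BJ)/def2-SVP in the gas phase. The second gives a -76.3 kcal/mol reaction energy between the separate, relaxed molecules of the two sides, in electronic energy at B3LYP-D3(BJ)/def2-TZVP//B3LYP-D3(BJ)/def2-SVP in the gas phase. The next pair of levels opens with a -91.3 kcal/mol reaction energy between the separate, relaxed molecules of the two sides, in electronic energy at PBE0-D3(BJ)/def2-SVP//B3LYP-D3(BJ)/def2-SVP in the gas phase. Its partner has a -85.7 kcal/mol reaction energy between the separate, relaxed molecules of the two sides, in electronic energy at PBE0-D3(BJ)/def2-TZVP//B3LYP-D3(BJ)/def2-SVP in the gas phase. The final level has a -83.8 kcal/mol reaction energy between the separate, relaxed molecules of the two sides, in electronic energy at ωB97X-D/6-311+G(d,p)//B3LYP-D3(BJ)/def2-SVP in the gas phase.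

How far, then, does each barrier stand from that of the geometry's own level? Taking the basis sets in turn, with B3LYP-D3(BJ)/def2-SVP as the reference, B3LYP-D3(BJ)/6-31G(d)//B3LYP-D3(BJ)/def2-SVP gives a barrier, counted from the separated molecules, that is 1.6 kcal/mol lower, in electronic energy in the gas phase. Next, with B3LYP-D3(BJ)/def2-SVP as the reference, B3LYP-D3(BJ)/def2-TZVP//B3LYP-D3(BJ)/def2-SVP gives a barrier, counted from the separated molecules, that is 3.3 kcal/mol higher, in electronic energy in the gas phase. For the first member of the next pair, with B3LYP-D3(BJ)/def2-SVP as the reference, PBE0-D3(BJ)/def2-SVP//B3LYP-D3(BJ)/def2-SVP moves the barrier, counted from the separated molecules, by no more than 0.4 kcal/mol, in electronic energy in the gas phase: the two values count as about the same. For its second member, with B3LYP-D3(BJ)/def2-SVP as the reference, PBE0-D3(BJ)/def2-TZVP//B3LYP-D3(BJ)/def2-SVP gives a barrier, counted from the separated molecules, that is 3.3 kcal/mol higher, in electronic energy in the gas phase. Final in the order, with B3LYP-D3(BJ)/def2-SVP as the reference, ωB97X-D/6-311+G(d,p)//B3LYP-D3(BJ)/def2-SVP gives a barrier, counted from the separated molecules, that is 5.2 kcal/mol higher, in electronic energy in the gas phase.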